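Two features of the drawn structures frame this case. In `CCC(=O)[N-:3][N+:9](C)=[CH2:8]` the nitrogen N3 bears a propanoyl group and a formal negative charge, while its neighbour N9 bears a methyl group, a formal positive charge and a double bond to the methylene carbon C8. In `c1coc([C:1]#[CH:4])n1` the triple bond runs between C4, which carries a hydrogen, and C1, which carries an oxazole ring joined through the ring carbon that lies between its oxygen and its nitrogen. C8 and N3 are the two ends that can bond to the alkyne, and the alkyne can present either of its carbons to either end. That gives a fork with two paths, and each forms two bonds. The path named substituted carbon at carbon joins C8 to C1 and N3 to C4: `CCC(=O)[N-:3][N+:9](C)=[CH2:8].c1coc([C:1]#[CH:4])n1>>CCC(=O)[N:3]1[N:9](C)[CH2:8][C:1](c2ncco2)=[CH:4]1`. The path named substituted carbon at nitrogen joins C8 to C4 and N3 to C1: `CCC(=O)[N-:3][N+:9](C)=[CH2:8].c1coc([C:1]#[CH:4])n1>>CCC(=O)[N:3]1[N:9](C)[CH2:8][CH:4]=[C:1]1c1ncco1`. In both, C8-N9 drops to a single bond and C1-C4 ends as a double bond. The oxazole ring stands on the carbon bonded to C8 in one product and on the carbon bonded to N3 in the other.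

The forecaster mistook C8 for the nucleophilic end and N3 for the less nucleophilic end, whereas in an azomethine imine such as this the nucleophilic end is the terminal nitrogen, N3. It reasoned that the carbonyl group would drain the lone pair of N3. The forecaster thought that the oxazole ring would polarise the alkyne. It judged that C4 would be the strongest electrophilic site and that C1 would best carry negative charge. From its mistaken premise about the nucleophilic end, the forecaster argued that joining C8 to C4 would pair the strongest nucleophile with the strongest electrophile. It expected that the rival path would lose both that pairing and the stabilisation of the developing charge. The forecaster expected that the substituted carbon at nitrogen path would have the lower barrier, and that the gap to the other path would be clear.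

The setting, unless another is named: electronic energy, ωB97M-V/def2-TZVP//B3LYP-D3(BJ)/def2-SVP, the gas phase, with a barrier measured from the separated molecules. On the order of the two barriers, the blind forecast that the substituted carbon at nitrogen path would have the lower barrier does not hold: the barrier in electronic energy above the separated molecules at ωB97M-V/def2-TZVP//B3LYP-D3(BJ)/def2-SVP in the gas phase on the substituted carbon at nitrogen path, 10.1 kcal/mol, is higher than that on the substituted carbon at carbon path, 5.4 kcal/mol. The blind forecast of 2.5 kcal/mol for the gap by which the substituted carbon at nitrogen path would lie below the other, both barriers taken in electronic energy above the separated molecules at ωB97M-V/def2-TZVP//B3LYP-D3(BJ)/def2-SVP in the gas phase, came out 7.2 kcal/mol too large.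

Now the two saddle points. The charges are IAO charges and the bond orders are of Wiberg's kind, in the IAO basis, at B3LYP-D3(BJ)/def2-SVP. One saddle point has 2.25 Å for C8-C1 and 2.31 Å for N3-C4 at the transition state of the substituted carbon at carbon path. The calculation places the other at 2.17 Å for C8-C4 and 2.55 Å for N3-C1 at the transition state of the substituted carbon at nitrogen path. Within that pair of distances, at the transition state of the substituted carbon at nitrogen path, N3-C1 is less advanced than C8-C4. As for the position along each path, the transition state is early in both paths.

With both saddle points in view, the ranking can be stated: the substituted carbon at carbon path is favoured over the substituted carbon at nitrogen path, of the paths computed. In numbers, the barrier in electronic energy above the separated molecules at ωB97M-V/def2-TZVP//B3LYP-D3(BJ)/def2-SVP in the gas phase of the substituted carbon at carbon path lies 4.7 kcal/mol below that of the substituted carbon at nitrogen path.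

For the two ends of the nitrogen-containing reactant, the two paths are about the same in the charge on C8 and the charge on N3, all at the transition state. Next come the alkyne carbons, where one saddle point has C1 with a charge of -0.11 e at the transition state of the substituted carbon at carbon path and C4 with a charge of -0.16 e. The other saddle point has C4 with a charge of -0.20 e at the transition state of the substituted carbon at nitrogen path and C1 with a charge of -0.02 e.

Turning to the products, the reaction energy in electronic energy between the separate, relaxed molecules of the two sides at ωB97M-V/def2-TZVP//B3LYP-D3(BJ)/def2-SVP in the gas phase on the substituted carbon at carbon path, -70.8 kcal/mol, is lower than that on the substituted carbon at nitrogen path, -65.4 kcal/mol. The last comparison concerns the barriers again: the barrier in electronic energy above the separated molecules at B3LYP-D3(BJ)/def2-SVP in the gas phase on the substituted carbon at carbon path, 1.8 kcal/mol, is lower than that on the substituted carbon at nitrogen path, 4.0 kcal/mol.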